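What barrier does the step `FC(F)(F)O[C:3](=[CH2:9])[CH2:7][O:2][C:6]#[N:4]>>FC(F)(F)O[C:3]([CH2:9][N:4]=[C:6]=[O:2])=[CH2:7]` face, how long are its two changing bonds at the transition state, and how far has that transition state come from the reactant?

The forecaster reasoned that the isocyanate on the right would be far more stable than the cyanate on the left. The step should then run strongly downhill, and that alone should push the transition state toward the reactant side.

The step drawn here, read from left to right, is a [3,3]-sigmatropic rearrangement of an allylic cyanate or thiocyanate to an isocyanate or isothiocyanate.

The drawing fixes the atoms involved. In the reactant, O2 is bonded to C7 and to C6, and C6 is joined to N4 by a triple bond. C7 is a methylene group attached to C3. C3 carries the trifluoromethoxy group and is doubly bonded to the terminal methylene C9. Read along the chain, C9, C3, C7, O2, C6 and N4 are six atoms in a row, so the new bond N4-C9 closes them into a ring. O2-C7 breaks in the same step. C3-C9 drops to a single bond, and C7-C3 rises to a double bond. N4-C6 drops to a double bond, and C6-O2 rises to a double bond, which gives the isocyanate group of the product.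

For the barrier, the forecaster reasoned that the cyanate oxygen would be a good leaving partner and the nitrile nitrogen a good nucleophilic end. That should make the shift intrinsically easy. The forecaster judged that the oxygen of the trifluoromethoxy group could donate somewhat to the allyl fragment. The trifluoromethyl group would drain that oxygen, so the help should be modest. The group should still not raise the barrier, and it might lower it slightly.

For the geometry, the forecaster expected N4-C9 to be long and only partly formed. O2-C7 should be stretched but still present. The forecaster reasoned that breaking would run somewhat ahead of making, so the forming distance should stay the longer of the two. Both bonds should remain closer to their reactant values than to their product values, and that should mean an early transition state.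

Now the calculation, with the energies to begin with. Unless something else is named, barriers are counted from the minimum at the reactant end of the path and given in electronic energy, in the gas phase, at ωB97M-V/def2-TZVP//B3LYP-D3(BJ)/def2-SVP. For the whole step the calculation arrives at a reaction energy of -27.6 kcal/mol at ωB97M-V/def2-TZVP//B3LYP-D3(BJ)/def2-SVP in the gas phase, in electronic energy, between the minima at the two ends of the path. The climb to the transition state comes out as a 22.4 kcal/mol barrier at ωB97M-V/def2-TZVP//B3LYP-D3(BJ)/def2-SVP in the gas phase, in electronic energy, above the minimum at the reactant end of the path. The blind forecast of 24.0 kcal/mol for the barrier in electronic energy above the minimum at the reactant end of the path at ωB97M-V/def2-TZVP//B3LYP-D3(BJ)/def2-SVP in the gas phase proved 1.6 kcal/mol too high, which counts as a hit.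

The geometry comes next. The saddle point has a single imaginary frequency of 339i cm-1. O2-C7 makes up 57% of the stretching of the two forming and breaking bonds in the imaginary mode, and N4-C9 makes up 43% of the stretching of the two forming and breaking bonds in the imaginary mode. Take the breaking bond. The reactant has an O2-C7 distance of 1.46 Å at the reactant end of the path, and the optimised transition state has an O2-C7 distance of 1.99 Å at the transition state. The forecast of 1.95 Å for O2-C7 proved 0.04 Å too short, which counts as a hit.

The forming bond is the other one to ask about. The product has an N4-C9 distance of 1.44 Å at the product end of the path, and the transition state has an N4-C9 distance of 2.38 Å at the transition state. The forecast of 2.25 Å for N4-C9 proved 0.13 Å too short, which counts as a hit.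

What remains is the electronic picture of the saddle point. Charges are IAO charges and bond orders are Wiberg bond orders in the IAO basis, at B3LYP-D3(BJ)/def2-SVP. On the oxygen side, the reactant has O2 with a charge of -0.28 e at the reactant end of the path, and the transition state has O2 with a charge of -0.36 e at the transition state. At the terminal carbon, the reactant has C9 with a charge of -0.32 e at the reactant end of the path, and the transition state has C9 with a charge of -0.20 e at the transition state.

The two bonds that form and break stand at O2-C7 with a bond order of 0.38 and N4-C9 with a bond order of 0.20. On the three-carbon side the structure has C7-C3 with a bond order of 1.35 and C3-C9 with a bond order of 1.53. On the cyano side it has C6-O2 with a bond order of 1.51 and N4-C6 with a bond order of 2.38.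

How far has each bond travelled? O2-C7 stands at 57% of its change in bond order, and N4-C9 stands at 20% of its change in bond order. By this measure, the guess that both bonds would remain closer to their reactant values does not hold for O2-C7. Along the path O2-C7 changes before N4-C9, and along the path the bonds change in one stage. The two forming and breaking bonds have made 39% of their change in bond order on average at the transition state. The blind forecast that the transition state would be early holds: this is an early transition state.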